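`C/[C:7](O)=[N:1]/[C:4](C)=[CH:6]\C`

In the ring of four atoms that C7, N1, C4 and C6 form at the saddle point of `C/[C:7](O)=[N:1]/[C:4](C)=[CH:6]\C>>C[C:7]1(O)[N:1]=[C:4](C)[CH:6]1C`, which bonds change, and how far is the barrier of the step corrected? What changes in this step is this: a carbon-carbon bond forms, a carbon-nitrogen single bond becomes a double bond, a carbon-carbon double bond becomes a single bond and a carbon-nitrogen double bond becomes a single bond; the class of this step holds steps that start from one molecule, taken from a public data set and computed anew, that share one pattern of such changes with it. Membership goes by the changing bonds and by which of them share an atom, not by what else the molecule bears; the largest member has 10 non-hydrogen atoms.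

The reactant `C/[CH:6]=[C:4](C)\[N:1]=[C:7](\C)O` is an open chain. C7 bears a methyl group and a hydroxyl group and is double-bonded to N1. N1 is single-bonded to C4. C4 bears a methyl group and is double-bonded to C6, and C6 bears one hydrogen and a methyl group. The reacting atoms run in the order C7, N1, C4, C6, with a double bond at each end of that chain and the single bond C4-N1 at its centre. C7 and C6, the two ends, are joined: C7-C6 forms and closes a ring through N1 and C4. C7-N1 drops to a single bond, C4-N1 rises to a double bond, and C4-C6 drops to a single bond. In the product `C[C:4]1=[N:1][C:7](C)(O)[CH:6]1C`, C7 bears four single bonds, to the methyl group, the hydroxyl group, N1 and C6; C6 is bonded to C4, C7, its methyl group and its hydrogen; and the one double bond of the ring links N1 to C4.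

In this class one molecule passes through the saddle point; level, geometries and harmonic frequencies: B3LYP-D3(BJ)/def2-SVP, gas phase; both barriers count from the minimum at the reactant end of the path. No vibration is ever at rest; what all of them keep at absolute zero is the zero-point energy, and its change enters the barrier. The electronic barrier of this step, 53.8 kcal/mol, becomes 52.4 kcal/mol with zero-point energy: the correction amounts to -1.4 kcal/mol. Among 190 steps of this class the correction runs from -1.7 kcal/mol to -0.4 kcal/mol in four cases of five, with -0.9 kcal/mol as its median; the step told here lies inside that range. The rule to carry over: electronic barrier less 0.9 kcal/mol gives the barrier with zero-point energy, within 0.8 kcal/mol for at least four in five counted steps. On this step the rule predicts 52.9 kcal/mol, the calculation finds 52.4 kcal/mol, 0.5 kcal/mol away, inside the margin.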